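The bonds at issue carry their labels in `O=[c:8]1[o:3][c:9](-c2ccccc2)[n:6][n:2]1-c1ccco1>>O=[C:8]=[O:3].c1ccc([C:9]#[N+:6][N-:2]c2ccco2)cc1`: C9-O3 and N2-C8 break in the same step, and no new bond joins atoms that were apart. The reactant is a single five-membered ring of the atoms C8, O3, C9, N6 and N2, with N2 closing back onto C8. C8 is a carbonyl carbon: it carries an exocyclic oxygen and stands between the ring oxygen O3 and the ring nitrogen N2. C9 stands between O3 and N6, is joined to N6 by a double bond and bears a phenyl group. N6 and N2 are bonded to each other, and N2 carries a furan ring through the carbon next to the furan oxygen. No ring atom bears a hydrogen. The five-membered ring is lost, and two molecules leave the step. One is carbon dioxide, in which C8-O3 rises to a double bond and C8 now bears two doubly bound oxygens. The other is an open chain running through C9, N6 and N2, in which C9-N6 rises to a triple bond. In that chain, N6 now bears a formal positive charge and N2 a formal negative charge.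

The numbers of 33 reactions of our own computing, each, as drawn, a loss of carbon dioxide from a 1,3,4-oxadiazol-2(3H)-one to a nitrile imine, stand together on a card (a summary in numbers, counted over reactions of one class) of this reaction's class; these reactions all start from a 1,3,4-oxadiazol-2(3H)-one with a methyl, phenyl or pentafluorophenyl group at position 5 and a carbon-bound group on the nitrogen at position 3. Energies are electronic energies at ωB97M-V/def2-TZVP//B3LYP-D3(BJ)/def2-SVP in the gas phase; a barrier counts from the minimum at the reactant end of the path. Eight of ten barriers of the card lie between 57.3 kcal/mol and 60.1 kcal/mol; the median is 59.2 kcal/mol. For a member left out, the estimate by the others' median lies 0.9 kcal/mol from its calculated barrier on the mean; it comes within two kcal/mol for 88% of the members. For this reaction the estimate, the median of the other members, is 59.2 kcal/mol. Computed for this reaction itself, the barrier is 57.8 kcal/mol. Among the card's barriers this one lies inside the span that holds eight of ten. By 1.4 kcal/mol the estimate is too high: a miss larger than the card's mean error, 0.9 kcal/mol. At the saddle point, eight of ten of the card's reactions show C9-O3 at 2.27 Å to 2.46 Å; estimate 2.30 Å, calculation 2.32 Å; eight of ten of the card's reactions show N2-C8 at 1.66 Å to 1.78 Å; estimate 1.76 Å, calculation 1.73 Å.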